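Look with me at what the two paths share. They start from one molecule, `C[C@@:7]1([CH:8]=O)[CH:2]=[CH:4][CH:6]=[C:5]1C(F)F`, a five-membered carbon ring made of C7, C2, C4, C6 and C5. C7 is the ring's one saturated carbon, and it carries a methyl group and a formyl group whose carbon is C8. C5 carries a difluoromethyl group. The ring's double bonds lie between C2 and C4 and between C6 and C5. In both paths the formyl group moves off C7, and C8-C7 breaks. Each path forms one new bond and breaks one.

Where can C8 go? C7 has two ring neighbours, C2 and C5, and each of them opens one path. The first path is the shift away from the group, the group being the difluoromethyl on C5. It is drawn as `C[C@@:7]1([CH:8]=O)[CH:2]=[CH:4][CH:6]=[C:5]1C(F)F>>C[C:7]1=[C:5](C(F)F)[CH:6]=[CH:4][C@H:2]1[CH:8]=O`. Here C8-C2 forms, and C2 ends up with a hydrogen and the formyl group. C7-C5 and C4-C6 rise to double bonds, while C2-C4 and C6-C5 drop to single bonds.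

The second path is the shift onto the substituted carbon, drawn as `C[C@@:7]1([CH:8]=O)[CH:2]=[CH:4][CH:6]=[C:5]1C(F)F>>C[C:7]1=[CH:2][CH:4]=[CH:6][C@:5]1(C(F)F)[CH:8]=O`. Now C8-C5 forms, and C5 ends up holding both the formyl group and the difluoromethyl group. C7-C2 and C6-C4 rise to double bonds, while C5-C6 and C4-C2 drop to single bonds.

That leaves you with three open questions. What do the two transition states look like? What barrier does each path have? Can a winner be named?

Walk along each path to its saddle point, and measure the two bonds at C8. The optimised structure has lengths of 1.87 Å for C8-C2 and 1.90 Å for C8-C7 at the transition state of the shift away from the group path. What about the other path? Its saddle point shows lengths of 1.86 Å for C8-C5 and 1.86 Å for C8-C7 at the transition state of the shift onto the substituted carbon path.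

Now for the energies. Unless something else is named, an energy here is an electronic energy at ωB97M-V/def2-TZVP on geometries from B3LYP-D3(BJ)/def2-SVP in the gas phase, and a barrier is counted from the reactant at its lowest located minimum. Both paths count from the one reactant you have just read. What barrier does each have? The barrier in electronic energy above the reactant at its lowest located minimum at ωB97M-V/def2-TZVP//B3LYP-D3(BJ)/def2-SVP in the gas phase on the shift away from the group path, 14.7 kcal/mol, and that on the shift onto the substituted carbon path, 14.3 kcal/mol, are about the same. How wide is the gap between them? In the calculation, the barrier in electronic energy above the reactant at its lowest located minimum at ωB97M-V/def2-TZVP//B3LYP-D3(BJ)/def2-SVP in the gas phase of the shift onto the substituted carbon path and that of the shift away from the group path lie 0.4 kcal/mol apart, which counts as about the same. So can you name a winner? The shift onto the substituted carbon path and the shift away from the group path lie too close to name a winner. And what about the two products? The reaction energy in electronic energy between the separate, relaxed molecules of the two sides at ωB97M-V/def2-TZVP//B3LYP-D3(BJ)/def2-SVP in the gas phase on the shift away from the group path, -0.5 kcal/mol, and that on the shift onto the substituted carbon path, -0.5 kcal/mol, are about the same.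

Next, compare the saddle points themselves, one question at a time. Which distance can you set side by side directly? The breaking bond is common to both paths, and for that bond C8-C7 at the transition state of the shift away from the group path, 1.90 Å, is longer than that bond at the transition state of the shift onto the substituted carbon path, 1.86 Å. Where does each transition state stand between reactant and product? The transition state is central in both paths.

You will also want a yardstick for the progress of the bonds. By bond order is meant the Wiberg bond order in the IAO basis, at B3LYP-D3(BJ)/def2-SVP. How far have the forming and breaking bonds come, then, and how evenly? The two paths are about the same in the mean share of their change in bond order that the two forming and breaking bonds have made and the synchronicity, all at the transition state.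

One last question for you: how much does the comparison of barriers hang on the method? Put the next line beside the barriers you already have. The barrier in electronic energy above the reactant at its lowest located minimum at B3LYP-D3(BJ)/def2-SVP in the gas phase on the shift away from the group path, 14.7 kcal/mol, and that on the shift onto the substituted carbon path, 13.8 kcal/mol, are about the same.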